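Start with the drawing. The reactant `CCC(=O)[C:6]1=[C:8](c2ccccc2)[O:5][C:9](=[O:3])[C:7]1=[O:10]` holds a five-membered ring. Its atoms run C6, C8, O5, C9, C7 and back to C6. C6 carries the propionyl group. C8 carries the phenyl group, and a double bond joins C6 and C8. O5 is the ring oxygen. C9 and C7 are neighbouring ring carbonyl carbons, C9 with O3 and C7 with O10.

Now the bonds. O5-C9 breaks and C9-C7 breaks. Both end on C9. C9 leaves with O3 as carbon monoxide, `[C-]#[O+]`. What stays is the open chain `CCC(=O)[C:6](=[C:7]=[O:10])[C:8](=[O:5])c1ccccc1`, with a ketene at C7 and a benzoyl carbonyl at C8.

What should that cost? The forecaster reasoned that a concerted extrusion would have to break two bonds before the triple bond of carbon monoxide was complete. It concluded that this mismatch should give the step its barrier. On the overall balance, the forecaster reasoned that the new triple bond and the opening of the ring would roughly offset the loss of two sigma bonds and a conjugated ring. It judged the ketene to be a somewhat high-energy group, and it expected the electronic energy to end on the uphill side.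

Time for an energy: unless something else is named, an energy here is an electronic energy at ωB97M-V/def2-TZVP on geometries from B3LYP-D3(BJ)/def2-SVP in the gas phase, and a barrier is counted from the reactant at its lowest located minimum. The climb to the saddle point comes to a 29.6 kcal/mol barrier in electronic energy above the reactant at its lowest located minimum at ωB97M-V/def2-TZVP//B3LYP-D3(BJ)/def2-SVP in the gas phase. Concerning that height, the blind forecast of 29.0 kcal/mol for the barrier in electronic energy above the reactant at its lowest located minimum at ωB97M-V/def2-TZVP//B3LYP-D3(BJ)/def2-SVP in the gas phase was 0.6 kcal/mol too low, which counts as a hit. The balance of the whole step comes to an 11.0 kcal/mol reaction energy in electronic energy between the separate, relaxed molecules of the two sides at ωB97M-V/def2-TZVP//B3LYP-D3(BJ)/def2-SVP in the gas phase. The blind forecast of 7.0 kcal/mol for the reaction energy in electronic energy between the separate, relaxed molecules of the two sides at ωB97M-V/def2-TZVP//B3LYP-D3(BJ)/def2-SVP in the gas phase was 4.0 kcal/mol too low.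

Back to the same saddle point, now in other kinds of energy. With zero-point energy included, I land on a 26.8 kcal/mol barrier in electronic energy with zero-point energy above the reactant at its lowest located minimum at ωB97M-V/def2-TZVP//B3LYP-D3(BJ)/def2-SVP in the gas phase. The enthalpy of activation is the heat content of the saddle point minus that of the reactant, with vibrational, rotational and translational energy counted in. Here I write a 27.5 kcal/mol barrier in enthalpy above the reactant at its lowest located minimum at ωB97M-V/def2-TZVP//B3LYP-D3(BJ)/def2-SVP in the gas phase. Free energy comes next, with a 25.9 kcal/mol barrier in free energy (harmonic, 1 atm) above the reactant at its lowest located minimum at ωB97M-V/def2-TZVP//B3LYP-D3(BJ)/def2-SVP in the gas phase. I change the treatment of the low modes and write a 26.1 kcal/mol barrier in free energy (low modes after Grimme, 1 atm) above the reactant at its lowest located minimum at ωB97M-V/def2-TZVP//B3LYP-D3(BJ)/def2-SVP in the gas phase. Then I change the standard state. That leaves a 25.9 kcal/mol barrier in free energy (harmonic, 1 M) above the reactant at its lowest located minimum at ωB97M-V/def2-TZVP//B3LYP-D3(BJ)/def2-SVP in the gas phase, and with the low modes treated as before, a 26.1 kcal/mol barrier in free energy (low modes after Grimme, 1 M) above the reactant at its lowest located minimum at ωB97M-V/def2-TZVP//B3LYP-D3(BJ)/def2-SVP in the gas phase.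

Last, I keep the geometries and change the level. The barrier in electronic energy above the reactant at its lowest located minimum in the gas phase, always with the saddle point and the minima on both sides as optimised at B3LYP-D3(BJ)/def2-SVP, comes to 33.6 kcal/mol at B3LYP-D3(BJ)/def2-SVP, 31.5 kcal/mol at B3LYP-D3(BJ)/6-31G(d), 33.6 kcal/mol at M06-2X/6-31G(d) and 29.6 kcal/mol at ωB97M-V/def2-TZVP. In electronic energy in the gas phase, the change from B3LYP-D3(BJ)/def2-SVP to B3LYP-D3(BJ)/6-31G(d)//B3LYP-D3(BJ)/def2-SVP lowers the barrier, counted from the reactant at its lowest located minimum, by 2.2 kcal/mol. In electronic energy in the gas phase, the change from B3LYP-D3(BJ)/def2-SVP to M06-2X/6-31G(d)//B3LYP-D3(BJ)/def2-SVP moves the barrier, counted from the reactant at its lowest located minimum, by 0.0 kcal/mol, which counts as about the same.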